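Look first at what sits around the reacting atoms in this reaction: `C1(=O)[C@]([OH:8])(C(C)C)CC[C@]2(CCCC(=C)[C@H]12)C.Cn1c[n+:9]([C:4](C)=O)cc1.[O-:6][C:2](=O)C>>[C@@]12([C@H](C(=C)CCC2)C(=O)[C@@](CC1)(C(C)C)[O:8][C:4](C)=O)C.C[C:2]([OH:6])=O.[n:9]1ccn(C)c1`. In the substrate, O8 is the hydroxyl oxygen. Its ring carbon also carries an isopropyl group and stands next to the ketone carbon. What about the acetyl methylimidazolium? Its acetyl carbon C4 is bonded to N9, the ring nitrogen that bears the formal positive charge. In the acetate, O6 is a carboxylate oxygen on C2 and carries the formal negative charge.

Which bonds have to change? O8-C4 forms and H8-O6 forms, while C4-N9 breaks and O8-H8 breaks. The change drawn is an acyl transfer from an acyl imidazolium ion to an alcohol, with a carboxylate taking the proton.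

What should you expect from these structures? The forecaster was given the drawings, the bonds that change, the method and what was asked, but no number. The forecaster judged the acetyl methylimidazolium a very strong acylating agent with a weak C4-N9 bond. It reasoned that acetate in the gas phase would be a powerful base and would give O8 alkoxide character. The forecaster concluded that these points would favour a low barrier. Against this the forecaster thought that the quaternary carbon with its isopropyl group and ketone neighbour would obstruct the approach to C4. It reasoned that the ketone would slightly lower the nucleophilicity of O8 and that the three partners would need an ordered arrangement. For the transition state the forecaster expected this obstruction to keep O8 beyond a normal single-bond distance from C4. The forecaster expected C4-N9 to be stretched but unbroken because the leaving group should be so good.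

Now set the pictures side by side. In the reactant you find C4-N9 at 1.47 Å at the start of the path and O8-H8 at 1.01 Å at the start of the path. In the product you find O8-C4 measuring 1.36 Å at the path's product end and H8-O6 at 0.98 Å at the path's end. Between these two pictures, the computed structure shows O8-C4 measuring 1.99 Å and H8-O6 at 1.13 Å and C4-N9 at 1.52 Å and O8-H8 at 1.31 Å in the transition structure. The guess of 1.80 Å for O8-C4 turned out 0.19 Å too short. As for the bond to the ring nitrogen, the forecast of 1.60 Å for C4-N9 turned out 0.08 Å too long.

How far has each bond changed in that picture? The bond orders are Wiberg's, from GFN2-xTB. Around the acetyl carbon you read an O8-C4 bond order of 0.32 at the saddle and a C4-N9 bond order of 0.82. For the two bonds to H8, you read an O8-H8 bond order of 0.29 and an H8-O6 bond order of 0.54. At the carboxylate there is a C2-O6 bond order of 1.30.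

So how high does the barrier lie? The source of both geometries and energies is a neural network potential named OrbMol v2. The potential approximates ωB97M-V with def2-TZVPD. Every electronic energy holds a correction from a small network trained on related steps at the potential's target DFT level. Energies are gas-phase electronic energy, measured from the minimum on the reactant side; in that minimum the molecules form a single complex. The computation shows an activation barrier of 7.9 kcal/mol. The blind guess of 16.0 kcal/mol for the barrier turned out 8.1 kcal/mol too high. And the overall step? For that you have an energy change of -19.9 kcal/mol between the path's two minima, where the products stay together as one complex. The start is one located arrangement of the partners, in one conformer, which need not be the lowest. Electronic energies contain no zero-point energy, and a hydrogen moves in this step. At the end of this path the imidazole has left the carbon; a shallow tetrahedral adduct on the way is not ruled out at the reference level.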